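`C/[CH:7]=[CH:9]\N.N[CH:6]=[O:3]`

Four atoms, C7, C9, O3 and C6, make up the ring of reacting atoms at the saddle point of this step. The alkene carbons C7 and C9 belong to `C/[CH:7]=[CH:9]\N`, where C7 carries the methyl group and C9 the amino group. The carbonyl pair C6 and O3 belongs to `N[CH:6]=[O:3]`, with a second amino group on C6. In the product `C[CH:7]1[C@H:6](N)[O:3][C@H:9]1N`, C7-C6 forms and C9-O3 forms. C9-C7 drops to a single bond, and C6-O3 drops to a single bond as well. The whole change is written as `C/[CH:7]=[CH:9]\N.N[CH:6]=[O:3]>>C[CH:7]1[C@H:6](N)[O:3][C@H:9]1N`.

The saddle point and the minima on both sides were optimised at B3LYP-D3(BJ)/def2-SVP; every other level discussed below is a single point on those structures. One convention applies throughout: unless something else is named, an energy here is an electronic energy at B3LYP-D3(BJ)/def2-SVP in the gas phase, and a barrier is counted from the separated molecules. How high does the saddle point stand above the two separate molecules? For the geometry's own level the calculation gives a 43.5 kcal/mol barrier in electronic energy above the separated molecules at B3LYP-D3(BJ)/def2-SVP in the gas phase.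

What does the same functional give once its dispersion term is left out? The calculation then gives a 48.9 kcal/mol barrier in electronic energy above the separated molecules at B3LYP/def2-SVP//B3LYP-D3(BJ)/def2-SVP in the gas phase. Put as a difference, at B3LYP-D3(BJ)/def2-SVP, in electronic energy, the D3(BJ) dispersion term lowers the barrier, counted from the separated molecules, by 5.4 kcal/mol.

How does the number move when both functional and basis set are exchanged? For the next functional the calculation gives a 41.5 kcal/mol barrier in electronic energy above the separated molecules at M06-2X/def2-TZVP//B3LYP-D3(BJ)/def2-SVP in the gas phase. According to the calculation, going from B3LYP-D3(BJ)/def2-SVP to M06-2X/def2-TZVP//B3LYP-D3(BJ)/def2-SVP, in electronic energy in the gas phase, lowers the barrier, counted from the separated molecules, by 2.0 kcal/mol. The remaining functional is paired with the same basis set, and for it the calculation gives a 40.5 kcal/mol barrier in electronic energy above the separated molecules at ωB97M-V/def2-TZVP//B3LYP-D3(BJ)/def2-SVP in the gas phase. What is shown concerns these four levels and this single saddle point only, and for the final comparison the calculation finds that going from B3LYP-D3(BJ)/def2-SVP to ωB97M-V/def2-TZVP//B3LYP-D3(BJ)/def2-SVP, in electronic energy in the gas phase, lowers the barrier, counted from the separated molecules, by 3.0 kcal/mol.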